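`C[N+:9]([C-:3](c1c(F)c(F)c(F)c(F)c1F)[CH:2]=[CH2:6])=[CH2:4]>>C[N:9]1[C:3](c2c(F)c(F)c(F)c(F)c2F)=[CH:2][CH2:6][CH2:4]1`

`C[Si](C)(C)[C-:3]([CH:2]=[CH2:6])[N+:9](C)=[CH2:4]>>C[Si](C)(C)[C:3]1=[CH:2][CH2:6][CH2:4][N:9]1C`

One class holds both reactions shown: taken from left to right as drawn, either one is a 1,5-electrocyclisation of a C-vinyl azomethine ylide.

The single change between the two structures is the group on C3: a pentafluorophenyl group in the pentafluorophenyl member, a trimethylsilyl group in the trimethylsilyl member. On the left-hand side of each reaction stands an open-chain molecule with two formal charges. N9 bears the positive charge, a methyl group, a double bond to the methylene carbon C4 and a single bond to C3. C3 bears the negative charge and a vinyl group, whose inner carbon is C2 and whose terminal methylene carbon is C6. Each right-hand side is a neutral five-membered ring with one nitrogen atom and one double bond in the ring. In both reactions the right-hand side has one bond that the left-hand side lacks: C4-C6, the new bond that closes the ring. N9-C4 drops to a single bond, C2-C6 drops to a single bond, and C3-C2 rises to a double bond. No pair of atoms bonded on the left-hand side stands unbonded on the right-hand side. On the left-hand side the changed group sits on C3, an atom whose bond to C2 changes, and that atom is the carbon of the negative charge. On the right-hand side the group sits on C3 as a ring carbon with the double bond to C2. It stands on neither end of C4-C6: the atoms between C3 and that bond are C2 on one side and N9 on the other.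

The structures of reactants and products were optimised once, in the gas phase, and both media use them; a reaction energy is, for both members, the difference between the reactant and the product, each at its lowest located minimum, left-hand side subtracted from right-hand side; what is compared throughout is the electronic reaction energy at B3LYP-D3(BJ)/def2-SVP; lower means more negative or less positive, and a lower member is named only where the two differ by more than 1.0 kcal/mol. For the reaction energy in the gas phase the calculation returns -35.5 kcal/mol for the pentafluorophenyl member and -41.0 kcal/mol for the trimethylsilyl member; the two differ by 5.5 kcal/mol, with the trimethylsilyl member the lower. The pentafluorophenyl member's reaction energy in a conductor-like polarizable continuum model of toluene amounts to -34.5 kcal/mol, the trimethylsilyl member's to -39.7 kcal/mol; the trimethylsilyl member's reaction energy is the lower of the two, by 5.2 kcal/mol. The difference, the trimethylsilyl member's reaction energy less the pentafluorophenyl member's, is what a formal exchange would cost or give: the trimethylsilyl member's reaction forwards together with the pentafluorophenyl member's backwards. The step from the gas phase to the conductor-like model of toluene changes the reaction energy of the pentafluorophenyl member by +1.0 kcal/mol and that of the trimethylsilyl member by +1.3 kcal/mol: the difference goes from -5.5 kcal/mol to -5.2 kcal/mol, a change of 0.3 kcal/mol. For this class the count runs over 122 pairs, which draw on 78 reactions: a pair's difference changes by a median of 0.4 kcal/mol, against 0.9 kcal/mol for a reaction energy alone, both as sizes; in eight pairs out of ten the change is 0.7 kcal/mol or less; a lower member can be named in the gas phase in 107 pairs: in the conductor-like model of toluene the same member is lower in 100, the other in none, and the call is too close in 7; that count includes this pair. Looking ahead to the next pair of this class, estimate the difference in the conductor-like model of toluene by the one in the gas phase; eight times out of ten the two lie within 0.7 kcal/mol; of the 107 ranked pairs the ranking survives in 100; single reaction energies are shifted at least twice as much, 0.9 kcal/mol against 0.4 kcal/mol in the median; the 0.7 kcal/mol reflects how the differences scatter, not how accurate the continuum model is. Held against that rule, this pair's difference changes by 0.3 kcal/mol, within the rule's 0.7 kcal/mol; and the trimethylsilyl member keeps the lower reaction energy from the gas phase to the conductor-like model of toluene.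

How often such an estimate holds was counted on some computed cases of the class; for further cases it may hold less often.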